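The groups on the reacting atoms can be read off the reaction as drawn, `C[NH:9]O.[H]/N=[CH:1]\[C:6](=C)C>>[H]/N=[CH:1]\[N:9](C)O.C=[CH:6]C`. The steps classed with this one are steps that start from two molecules, taken from a public data set and computed anew; they share one pattern of bonds with it: a carbon-hydrogen bond forms, a carbon-nitrogen bond forms, a carbon-carbon bond breaks and a hydrogen-nitrogen bond breaks. Membership goes by the changing bonds and by which of them share an atom, not by what else the molecules bear; the largest member has 10 non-hydrogen atoms. One reactant is a hydroxylamine: its nitrogen N9 bears a methyl group, a hydroxyl group and the hydrogen H9, and the oxygen of that hydroxyl group stands directly next to the reacting nitrogen. The other reactant is an imine: C1 bears one hydrogen, a double bond to a nitrogen that carries its own hydrogen, and a single bond to C6. C6 in turn bears a methyl group and a double bond to a terminal methylene carbon. Neither molecule carries a formal charge or a drawn ring. The carbon-carbon bond that must break, C6-C1, is the single bond joining these two double bonds, with one doubly bonded atom at each of its ends. N9-H9 breaks as well, and two bonds form in their place: N9-C1 and H9-C6. At the saddle point the reacting atoms N9, H9, C6 and C1 form a ring of four atoms. In the products, C1 is an amidine carbon that bears N9 with its methyl and hydroxyl groups, and C6, now bearing the former H9, is the middle carbon of propene. In this class two molecules meet at the saddle point; level, geometries and harmonic frequencies: B3LYP-D3(BJ)/def2-SVP; ideal gases, 298.15 K, 1 atm each; barriers count from the separated molecules. The Gibbs free energy of activation is the electronic barrier plus the changes in zero-point energy and thermal enthalpy, plus the entropy term, which is minus the temperature times the change in entropy. For this step the calculation gives 68.8 kcal/mol in electronic energy and 78.1 kcal/mol in free energy: its correction is +9.3 kcal/mol. By itself the entropy term is +12.0 kcal/mol: two molecules that moved freely are one unit at the saddle point, and that motion is now vibration. Counted over 88 of the class's steps, the correction has a median of +9.7 kcal/mol; the middle four fifths reach from +8.3 kcal/mol to +11.2 kcal/mol; the step told here lies inside that range. For a further step of the class: its electronic barrier plus 9.7 kcal/mol, margin 1.5 kcal/mol: enough in at least four of five counted steps. The rule's answer for this step is 78.5 kcal/mol, the calculated barrier 78.1 kcal/mol; they part by 0.4 kcal/mol: inside the margin.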